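`C/[C:8](=[CH:10]/[CH:5]=[CH:7]\[CH:1]=[CH2:11])[CH2:6]c1ccccc1`

Which bond has to be made and which has to be broken? Look at H6-C11 and H6-C6 in the reaction as drawn: `C/[C:8](=[CH:10]/[CH:5]=[CH:7]\[CH:1]=[CH2:11])[CH2:6]c1ccccc1>>C[C:8](/[CH:10]=[CH:5]\[CH:7]=[CH:1]/[CH3:11])=[CH:6]\c1ccccc1`. As drawn, from left to right, this step is a [1,7]-sigmatropic hydrogen shift.

What is the reactant? It is an open-chain triene, a hydrocarbon whose one ring is a phenyl ring. Follow its chain of six carbons from C8 through C10, C5, C7 and C1 to C11. As drawn, C8-C10, C5-C7 and C1-C11 are double bonds, and the single bonds C10-C5 and C7-C1 join them. C11 is a methylene end and bears two hydrogens and nothing else. C8, at the other end of the triene, bears a methyl group and also C6.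

And what is C6? It lies outside the triene: a methylene carbon that bears the phenyl ring and two hydrogens, one of which is H6.

Now walk through the changes. H6-C6 breaks and H6-C11 forms, so H6 passes from C6 to the opposite end of the chain. No carbon-carbon bond forms or breaks outright; what changes along the carbons is the order of each link. C6-C8 rises to a double bond and C8-C10 drops to a single bond. C10-C5 rises to a double bond and C5-C7 drops to a single bond. C7-C1 rises to a double bond and C1-C11 drops to a single bond.

What is new in the product? It is an isomer of the reactant and again a triene. C6 now bears the phenyl ring and one hydrogen, and C11 is a methyl end that holds the former H6.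

Gas phase, electronic energies, barriers from the reactant at its lowest located minimum; the geometries come from B3LYP-D3(BJ)/def2-SVP. Between B3LYP-D3(BJ)/def2-SVP and ωB97M-V/def2-TZVP this step's barrier moves by +6.6 kcal/mol: from 21.9 kcal/mol to 28.5 kcal/mol. For that change the class's median is +6.5 kcal/mol over 151 steps computed alike; eight of ten lie between +5.7 kcal/mol and +7.3 kcal/mol; this step lies inside that span. Add the class's median to a barrier at B3LYP-D3(BJ)/def2-SVP: in eight of ten or more of these steps the sum lay within 0.8 kcal/mol of the barrier at ωB97M-V/def2-TZVP; on a next step of the class allow for as much. Held against this step: the sum, 28.4 kcal/mol, lies 0.1 kcal/mol from the barrier at ωB97M-V/def2-TZVP, 28.5 kcal/mol: inside the allowance.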